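The case is best read from the drawing, `C[CH2:9][S:6][S@:1](c1ccccc1Cl)=[O:3]>>C[CH:9]=[S:6].Clc1ccccc1[S:1][OH:3]`. C9 is a methylene carbon that carries a methyl group and is bonded to S6. S6 is bonded to S1, and S1 carries the oxygen O3 and a benzene ring with a chlorine ortho to the sulfur. The right-hand side shows the thiocarbonyl compound `CC=S` and the sulfenic acid `OSc1ccccc1Cl`.

The step drawn here, read from left to right, is a syn elimination of a thiosulfinate over five centres, giving a thiocarbonyl compound and a sulfenic acid.

As drawn, H9-O3 forms, while H9-C9 and S6-S1 break. C9-S6 rises to a double bond and S1-O3 drops to a single bond. The atoms H9, C9, S6, S1 and O3 form a ring of five atoms at the transition state.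

The forecaster reasoned that the S6-S1 bond was weak and polarizable and that stretching it would cost little. It reasoned that the sulfinyl oxygen was basic enough to accept a hydrogen. The forecaster thought that the hydrogen on C9 had no extra activation, so the barrier should be moderate. The forecaster expected S6-S1 to be well stretched at the transition state and H9-C9 to be moderately elongated. It concluded that S6-S1 would be further along than H9-C9 at that point.

The calculation starts from a structure with H9-C9 measuring 1.10 Å at the reactant end of the path and S6-S1 measuring 2.21 Å. What does the path reach from there? The optimised structure has H9-O3 at 1.23 Å and H9-C9 at 1.38 Å and S6-S1 at 2.61 Å at the transition state. For the carbon-hydrogen distance, the forecast of 1.32 Å for H9-C9 came out 0.06 Å too short, which counts as a hit. The forecast of 2.60 Å for S6-S1 came out 0.01 Å too short, which counts as a hit.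

Lengths alone leave open how far each bond has come, and bond orders address that question. By bond order is meant the Wiberg bond order in the IAO basis, by charge the IAO charge, at B3LYP-D3(BJ)/def2-SVP. The bond order of H9-C9 at the transition state, 0.42, and that of S6-S1, 0.38, are about the same. In terms of progress, H9-C9 has covered 55% of the way to its product bond order at the transition state, and S6-S1 has covered 52% of the way to its product bond order. As to the two breaking bonds, the blind forecast that S6-S1 would be further along than H9-C9 at the transition state does not hold: at the transition state, H9-C9 and S6-S1 are about equally far along. The hydrogen in transit gives a matching account: at the transition state, H9-O3 and H9-C9 are about equally far along. The ring also shows a bond order of 1.38 for C9-S6 at the transition state and a bond order of 1.09 for S1-O3.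

Where does this structure lie between the two ends? The three bonds reach a synchronicity of 0.97 at the transition state. Along the path the bonds change in one stage, and the transition state is central.

What happens to the charge on the sulfinyl unit? S1 carries a charge of 0.98 e on S1 at the reactant end of the path, set beside a charge of 0.71 e on S1 at the transition state. O3 carries a charge of -0.81 e on O3 at the reactant end of the path, set beside a charge of -0.65 e on O3 at the transition state.

How high is the climb? Energies are given in free energy (harmonic, 1 M) at ωB97M-V/def2-TZVP//B3LYP-D3(BJ)/def2-SVP in the gas phase and a barrier is counted from the minimum at the reactant end of the path, unless something else is named. In the calculation, one set of structures, the saddle point and the minima on both sides as optimised at B3LYP-D3(BJ)/def2-SVP, gives a barrier in free energy (harmonic, 1 M) above the minimum at the reactant end of the path in the gas phase of 13.0 kcal/mol at B3LYP-D3(BJ)/def2-SVP, 15.8 kcal/mol at B3LYP/6-31G(d), 20.8 kcal/mol at B3LYP-D3(BJ)/def2-TZVP, 24.8 kcal/mol at ωB97X-D/def2-TZVP and 24.6 kcal/mol at ωB97M-V/def2-TZVP. The blind forecast of 27.0 kcal/mol for the barrier in free energy (harmonic, 1 M) above the minimum at the reactant end of the path at ωB97M-V/def2-TZVP//B3LYP-D3(BJ)/def2-SVP in the gas phase came out 2.4 kcal/mol too high. The step closes with a 7.8 kcal/mol reaction energy between the minima at the two ends of the path, in free energy (harmonic, 1 M) at ωB97M-V/def2-TZVP//B3LYP-D3(BJ)/def2-SVP in the gas phase.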